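`COC(=O)CC/[C:6]([CH2:4]CC(=O)OC)=[O+:2]/[O-:7]`

Two bonds are my task: H4-O7 has to form and H4-C4 has to break. I write the step out: `COC(=O)CC/[C:6]([CH2:4]CC(=O)OC)=[O+:2]/[O-:7]>>COC(=O)CC/[C:6](=[CH:4]\CC(=O)OC)[O:2][OH:7]`. The step drawn here, read from left to right, is a 1,4-shift of a hydrogen from the syn alkyl group of a carbonyl oxide to its end oxygen.

I read the left side atom by atom. C6 carries O2, and O2 carries O7. O7 has O2 as its sole neighbour. O2 bears the formal positive charge and O7 the formal negative one. C4 is joined to C6. C4 carries two hydrogens, H4 and a second one. C6 carries none. Beyond C4 and C6, each side runs out to an ester group. Those ester groups stay as drawn, and I set them aside.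

Now the right side. The former H4 sits on O7, O7 is still joined to O2, and O2 is still joined to C6. C4 keeps its second hydrogen. C6-O2 drops to a single bond, and C4-C6 rises to a double bond. The right side carries no formal charges. Both sides hold the same atoms.

That is what the drawing gives me. The energy and the place of the saddle point are what it leaves open, and I take them one question at a time. I fix my terms here. The level is B3LYP-D3(BJ)/def2-SVP in the gas phase and the energies are given in electronic energy, unless something else is named; a barrier is counted from the minimum at the reactant end of the path. The bond orders are of Wiberg's kind, in the IAO basis.

I look at H4 and its two partners, C4 and O7. At 4% of the stretch of the path in which the bonds change the electronic energy at B3LYP-D3(BJ)/def2-SVP in the gas phase is 5.1 kcal/mol above the minimum at the reactant end of the path, with H4-O7 at 1.88 Å (bond order 0.07), H4-C4 at 1.12 Å (0.84).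

Now the saddle point. Where does the transition state lie? The transition state comes at 35% of the stretch of the path in which the bonds change. How high does it stand? The climb comes out as a barrier of 15.0 kcal/mol in electronic energy above the minimum at the reactant end of the path at B3LYP-D3(BJ)/def2-SVP in the gas phase. Beside it stands a barrier of 16.1 kcal/mol in electronic energy above the minimum at the reactant end of the path at ωB97M-V/def2-TZVP//B3LYP-D3(BJ)/def2-SVP in the gas phase. How far have H4-O7 and H4-C4 changed at the transition state? The two forming and breaking bonds have made 43% of their change in bond order at the transition state, on average: by that measure (under 40% early, over 60% late) it is central; where it lies on the way, in per cent of the stretch, is another measure. Along the path the bonds change in one stage.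

I stay with H4 and look at O7 and C4 again. At 51% of the stretch of the path in which the bonds change the electronic energy at B3LYP-D3(BJ)/def2-SVP in the gas phase is 6.7 kcal/mol above the minimum at the reactant end of the path, with H4-O7 at 1.09 Å (bond order 0.64), H4-C4 at 1.58 Å (0.21). The point at 51% of that stretch is not the path's end: its energy stands 22.6 kcal/mol above the minimum at the product end of the path. Across the whole step the calculation finds a reaction energy in electronic energy between the minima at the two ends of the path at B3LYP-D3(BJ)/def2-SVP in the gas phase that comes to -15.9 kcal/mol.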